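Start with the reactant as drawn, `N[C@@H:2]([CH:7]=O)[CH2:5]O`. C2 is the centre of the molecule: it carries the amino group, the formyl carbon C7 with its carbonyl oxygen, and the carbinol carbon C5. C5 in turn carries the hydroxyl group and the hydrogen H5. The products are `N/[CH:2]=[CH:5]/O` and `O=[CH2:7]`. To get there, H5 has to leave C5 and land on C7, so C5-H5 breaks and C7-H5 forms. The formyl carbon has to let go of the backbone, so C2-C7 breaks, and C2-C5 rises to a double bond with the amino group on one end and the hydroxyl group on the other. The reacting atoms H5, C5, C2 and C7 make up a ring of four atoms at the transition state.

What would one expect from that picture alone? The forecaster reasoned that a hydrogen crossing such a tight ring would have poor overlap with both carbons, so the barrier should be high whatever the products are worth. It thought the amino group, the hydroxyl group and the carbonyl oxygen could each ease the transfer somewhat, but it expected a barrier above those of ordinary pericyclic reactions for want of a roomier ring. On the sequence, the forecaster argued that the bond from C2 to C7 should stretch before the hydrogen moves, because that stretching would build cation-like character on C2 that the amino group could support and would make C7 a readier acceptor for H5. The forecaster pictured a saddle point in the middle of the path. It also expected a single continuous motion with no resting place on the way.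

Now to the path itself, and two conventions come with it. For the energies, unless something else is named, an energy here is an electronic energy at B3LYP-D3(BJ)/def2-SVP in the gas phase, and a barrier is counted from the minimum at the reactant end of the path. For the bonds, the bond orders are of Wiberg's kind, in the IAO basis.

At the reactant end of the interesting stretch, the thing to check is how close H5 already sits to C7 and what the energy is there: at 1% of the stretch of the path in which the bonds change the electronic energy at B3LYP-D3(BJ)/def2-SVP in the gas phase is 20.8 kcal/mol above the minimum at the reactant end of the path, with C7-H5 at 1.86 Å (bond order 0.05), C5-H5 at 1.12 Å (0.88), C2-C7 at 1.55 Å (0.93).

The top of the path is the next stop. The calculation finds a 64.0 kcal/mol barrier in electronic energy above the minimum at the reactant end of the path at B3LYP-D3(BJ)/def2-SVP in the gas phase. A single-point energy on the same geometries returns a 68.2 kcal/mol barrier in electronic energy above the minimum at the reactant end of the path at ωB97M-V/def2-TZVP//B3LYP-D3(BJ)/def2-SVP in the gas phase. As for the height, the blind forecast of 62.0 kcal/mol for the barrier in electronic energy above the minimum at the reactant end of the path at B3LYP-D3(BJ)/def2-SVP in the gas phase lies 2.0 kcal/mol under the calculated value and counts as a hit. On where the top lies, the blind forecast that the transition state would be central holds: judged by how far the bond changes have come, the transition state is central.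

Past the top, the question is what remains of the two old bonds once H5 has settled on the formyl carbon. The place to look is the bond between C2 and C7, set beside the hydrogen's old bond to C5: at 72% of the stretch of the path in which the bonds change the electronic energy at B3LYP-D3(BJ)/def2-SVP in the gas phase is 47.6 kcal/mol above the minimum at the reactant end of the path, with C7-H5 at 1.12 Å (bond order 0.88), C5-H5 at 2.11 Å (0.01), C2-C7 at 1.95 Å (0.35).

That leaves the sequence of the two breaking bonds and the shape of the profile. The blind forecast that C2-C7 would change before C5-H5 along the path does not hold: along the path C5-H5 changes before C2-C7. Regarding the number of stages, the forecast that the path would run in one stage holds: the path runs in one stage.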